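`FC(F)(F)[C:4]#[N+:6][O-:8].CO[C@H](C)[CH:3]=[O:9]`

The trifluoromethyl group sits directly on C4, the carbon of the nitrile oxide `FC(F)(F)[C:4]#[N+:6][O-:8]`, whose reacting chain runs from C4 through N6 to O8, with a triple bond between C4 and N6, a formal positive charge on N6 and a formal negative charge on O8. The second molecule, `CO[C@H](C)[CH:3]=[O:9]`, is an aldehyde: C3 carries one hydrogen and a double bond to O9, and next to C3 stands a stereogenic carbon that bears a methoxy group, a methyl group and a hydrogen. The reaction as drawn is `FC(F)(F)[C:4]#[N+:6][O-:8].CO[C@H](C)[CH:3]=[O:9]>>CO[C@H](C)[C@H:3]1[O:8][N:6]=[C:4](C(F)(F)F)[O:9]1`. As drawn, from left to right, this step is a 1,3-dipolar cycloaddition of a nitrile oxide to a carbonyl group. The pairing of the ends can be read from the labels: the carbon end of the nitrile oxide, C4, meets the carbonyl oxygen O9, and its oxygen end, O8, meets the carbonyl carbon C3. Two bonds form, C4-O9 and O8-C3. C4-N6 drops to a double bond, and O9-C3 drops to a single bond. O8-N6 is drawn as a single bond on both sides. The trifluoromethyl group, the methoxy group and the stereogenic carbon next to C3 are drawn unchanged. At the saddle point the reacting atoms C3, O8, N6, C4 and O9 form a ring of five atoms. What is new in the product is a neutral five-membered ring holding both new bonds: C3 now bears two ring oxygens and is a new stereocentre, drawn with a defined configuration, while C4 bears O9 and the trifluoromethyl group beside its double bond to N6. The geometries come from B3LYP-D3(BJ)/def2-SVP; the barriers, electronic energies in the gas phase, count from the separated molecules. 11.6 kcal/mol at B3LYP-D3(BJ)/def2-SVP, 14.9 kcal/mol at B3LYP-D3(BJ)/def2-TZVP: this step's barrier moves by +3.3 kcal/mol between the two. Eight of ten of the 47 steps of its class computed alike show a move between +1.5 kcal/mol and +3.6 kcal/mol, with a median of +2.7 kcal/mol: this step lies inside that span. In eight of ten or more of these steps the class's median, added to the barrier at B3LYP-D3(BJ)/def2-SVP, gave the barrier at B3LYP-D3(BJ)/def2-TZVP to within 1.2 kcal/mol: on a next step of the class computed alike allow for that much. This step's own sum, 14.3 kcal/mol, misses its barrier at B3LYP-D3(BJ)/def2-TZVP by 0.6 kcal/mol: within the allowance; with nothing added the two barriers lie 3.3 kcal/mol apart; this step is itself among the 47 steps counted.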